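`CC(=O)[C:4]#[N+:6][O-:8].C[C:5](C(F)(F)F)=[CH2:7]`

Two bonds have to be made here, C4-C7 and O8-C5, and you can read both off the drawing: `CC(=O)[C:4]#[N+:6][O-:8].C[C:5](C(F)(F)F)=[CH2:7]>>CC(=O)[C:4]1=[N:6][O:8][C@@:5](C)(C(F)(F)F)[CH2:7]1`. And what has to be broken? Nothing outright: what gives way is bond order. C7-C5 drops to a single bond, and C4-N6 is drawn as a triple bond in the reactant and as a double bond in the product.

Take the partners in turn. In `CC(=O)[C:4]#[N+:6][O-:8]` an acetyl group sits on C4, C4 is joined by its triple bond to N6, and N6 is joined to O8, with a formal plus on N6 and a formal minus on O8. In `[CH2:7]=[C:5](C)C(F)(F)F` the double bond joins C5, which carries a methyl group and a trifluoromethyl group, to the methylene end C7. Now look at the right-hand side. In `CC(=O)[C:4]1=[N:6][O:8][C@@:5](C)(C(F)(F)F)[CH2:7]1` the atoms C4, N6, O8, C5 and C7 stand in a ring of five atoms, and the formal charges are gone. The acetyl group stays on C4, and C5 carries O8 and C7 beside its two groups.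

The step drawn here, read from left to right, is a 1,3-dipolar cycloaddition of a nitrile oxide to an alkene.

So what is open? How high is the transition state, and where on the path does it lie? And do the two new bonds change together or one after the other? The drawing leaves these open, so we walk the path from the reactant end. You need two conventions for the walk. What follows is electronic energy at B3LYP-D3(BJ)/def2-SVP in the gas phase wherever nothing else is named, with each barrier counted from the complex of the two partners. Bond orders are Wiberg bond orders in the IAO basis.

Begin with the two gaps that have to close, C4 to C7 and O8 to C5, and with the energy beside them. 2% into the stretch of the path in which the bonds change, the electronic energy at B3LYP-D3(BJ)/def2-SVP in the gas phase stands at 7.7 kcal/mol above the complex of the two partners; C4-C7 is 2.52 Å long (bond order 0.07), O8-C5 is 2.76 Å long (0.04).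

Now go to the top of the climb. How high is it? The climb to the transition state comes to an 11.3 kcal/mol barrier in electronic energy above the complex of the two partners at B3LYP-D3(BJ)/def2-SVP in the gas phase. The second level in the calculation gives a 13.2 kcal/mol barrier in electronic energy above the complex of the two partners at ωB97M-V/def2-TZVP//B3LYP-D3(BJ)/def2-SVP in the gas phase.

And where does the transition state lie? The transition state lies at 25% of the stretch of the path in which the bonds change. Judged by how far the bond changes have come, the transition state is early.

Next, keep your eye on the two new bonds and ask about their sequence. Which one moves ahead? Along the path C4-C7 changes before O8-C5. On the same scale, C4-C7 reaches half of its change at 39% of the stretch of the path in which the bonds change, and O8-C5 reaches half of its change at 58% of that stretch. How many stages are there? The path runs in one stage.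

We make one more stop in the stretch. Read the same two bonds there, with the energy beside them. 96% into the stretch of the path in which the bonds change, the electronic energy at B3LYP-D3(BJ)/def2-SVP in the gas phase stands at 32.5 kcal/mol below the complex of the two partners; C4-C7 is 1.53 Å long (bond order 0.98), O8-C5 is 1.67 Å long (0.78). The point at 96% of that stretch is not the path's end: its energy stands 9.9 kcal/mol above the minimum at the product end of the path. The step has a -42.4 kcal/mol reaction energy in electronic energy between the minima at the two ends of the path at B3LYP-D3(BJ)/def2-SVP in the gas phase. For steps of this kind the more reliable ωB97M-V/def2-TZVP puts the reaction energy about 10 kcal/mol lower than B3LYP-D3(BJ)/def2-SVP does, which would make it about -52 kcal/mol for this step.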